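The dipole is the same in all four members, `[CH2-]/[N+](C)=C\C`, and the difluoromethyl case can stand for the drawing of the reaction: `C/[N+:4]([CH2-:7])=[CH:9]/C.C[C:1](C)=[CH:8]C(F)F>>C[N:4]1[CH2:7][C@H:8](C(F)F)[C:1](C)(C)[C@@H:9]1C`. N4 of the dipole carries a methyl group and stands between two carbons. C7 is a methylene end with the formal negative charge, and C9 bears one methyl group and one hydrogen. On the alkene, C1 bears two methyl groups, while C8 bears one hydrogen and the group that varies. C9-C1 and C7-C8 form in the same step, and the reacting atoms make a ring of five atoms at the transition state.

Only the group on C8 differs, and the members can be sorted by the atom that it puts there. In the alkenes `C[C:1](C)=[CH:8]C(F)F` and `C[C:1](C)=[CH:8]CC#N`, that atom is a saturated carbon: it bears two fluorines in the difluoromethyl member, and it is a methylene carrying the cyano group in the cyanomethyl member. In `C[C:1](C)=[CH:8][N+](=O)[O-]` the nitrogen of the nitro group sits on C8. In `C[C:1](C)=[CH:8]OC(F)(F)F` an oxygen sits on C8 and links it to a carbon with three fluorines.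

The forecaster reasoned that the barrier should fall as the group on C8 drew electron density out of the double bond. The forecaster judged the nitro group to be the strongest acceptor of the set and expected the lowest barrier from it. The difluoromethyl group should come second, since its two fluorines would withdraw density and activate the alkene moderately. The trifluoromethoxy group should come third, because its oxygen lone pair would donate back into the double bond and partly cancel the inductive pull. The cyanomethyl group was expected to give the highest barrier, since a saturated carbon would insulate the cyano group from the alkene.

For the energies below, the level is ωB97M-V/def2-TZVP//B3LYP-D3(BJ)/def2-SVP in the gas phase, the energies are given in electronic energy and a barrier is counted from the separated molecules, unless something else is named. Each member's transition state is the exo one; the endo paths are not compared here. The blind forecast that the barriers would rise in the order the nitro member, the difluoromethyl member, the trifluoromethoxy member and the cyanomethyl member holds as far as the calculation tells them apart: in rising order of the barrier in electronic energy above the separated molecules at ωB97M-V/def2-TZVP//B3LYP-D3(BJ)/def2-SVP in the gas phase: the nitro member, -2.3 kcal/mol; the difluoromethyl member, 1.5 kcal/mol; the cyanomethyl member, 4.4 kcal/mol, and the trifluoromethoxy member, 4.8 kcal/mol, about the same. The calculation finds a range of 7.1 kcal/mol between the lowest and the highest value of the barrier in electronic energy above the separated molecules at ωB97M-V/def2-TZVP//B3LYP-D3(BJ)/def2-SVP in the gas phase in the series.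

The first quantity to ask about is the reaction energy between the separate molecules. In rising order of the reaction energy in electronic energy between the separate, relaxed molecules of the two sides at ωB97M-V/def2-TZVP//B3LYP-D3(BJ)/def2-SVP in the gas phase: the difluoromethyl member, -72.7 kcal/mol, and the nitro member, -72.1 kcal/mol, about the same; the cyanomethyl member, -70.8 kcal/mol, and the trifluoromethoxy member, -70.7 kcal/mol, about the same. Does the reaction energy go along with the barrier here? Among the four members, in every pair that differs in both, the lower barrier in electronic energy above the separated molecules at ωB97M-V/def2-TZVP//B3LYP-D3(BJ)/def2-SVP in the gas phase goes with the lower reaction energy between the separate, relaxed molecules of the two sides; in one further pair the barrier differs though the reaction energy does not.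

A second quantity is the distance between C7 and C8 at the transition state. In rising order of the length of C7-C8 at the transition state: the trifluoromethoxy member, 2.43 Å; the cyanomethyl member, 2.47 Å, and the difluoromethyl member, 2.48 Å, about the same; the nitro member, 2.65 Å. Does this distance go along with the barrier? Among the four members, in every pair that differs in both, the lower barrier in electronic energy above the separated molecules at ωB97M-V/def2-TZVP//B3LYP-D3(BJ)/def2-SVP in the gas phase goes with the longer C7-C8 distance at the transition state; in one further pair the barrier differs though that distance does not.

For the question of how far the bonds have changed, bond orders are Wiberg bond orders in the IAO basis, at B3LYP-D3(BJ)/def2-SVP. The transition state is early in all four members. The two forming bonds have made 18% of their change in bond order on average at the transition state of the nitro member, and the two forming bonds have made 24% of their change in bond order on average at the transition state of the difluoromethyl member. The two forming bonds have made 27% of their change in bond order on average at the transition state of the cyanomethyl member, and the two forming bonds have made 27% of their change in bond order on average at the transition state of the trifluoromethoxy member. How evenly do the two bonds change at the saddle point? In rising order of the synchronicity at the transition state: the nitro member, 0.71; the difluoromethyl member, 0.97, and the cyanomethyl member, 0.99, and the trifluoromethoxy member, 1.00, about the same. The two distances of the nitro member can be set beside those of the trifluoromethoxy member. C9-C1 at the transition state of the nitro member, 2.42 Å, is shorter than C7-C8, 2.65 Å. C9-C1 at the transition state of the trifluoromethoxy member, 2.44 Å, and C7-C8, 2.43 Å, are about the same.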